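`C[N+:4](=[CH2:1])[CH-:9]/[CH:7]=[C:3](/c1ccc(C#N)cc1)[CH3:5]`

A: The bonds to look at are H5-C5 and H5-C1 in `C[N+:4](=[CH2:1])[CH-:9]/[CH:7]=[C:3](/c1ccc(C#N)cc1)[CH3:5]>>C[N:4]([CH3:1])/[CH:9]=[CH:7]\[C:3](c1ccc(C#N)cc1)=[CH2:5]`. H5-C5 breaks and H5-C1 forms. The step drawn here, read from left to right, is a [1,6] shift of hydrogen from a methyl group, cis to the dipole on the far carbon of the vinyl group, to the methylene end of a vinyl azomethine ylide, giving an N-methyl-1-aminodiene.

B: What else shifts in the drawing?

A: N4-C1 drops to a single bond, and C3-C7 drops to a single bond. C5-C3 rises to a double bond, and C7-C9 rises to a double bond. N4 carries a formal positive charge and C9 a formal negative one; the product as drawn has neither.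

B: Which groups sit on the reacting atoms?

A: C5 is a methyl carbon on C3, and C3 also bears the aryl ring with its cyano group. C1 is a methylene carbon on N4, and N4 bears a methyl group of its own.

B: Then the saddle point. How long are the two bonds there, and which has come further?

A: By bond order is meant the Wiberg bond order in the IAO basis, by charge the IAO charge, at B3LYP-D3(BJ)/def2-SVP. The optimised structure has 1.49 Å for H5-C1 and 1.28 Å for H5-C5 at the transition state. Its bond orders are H5-C1 with a bond order of 0.36 and H5-C5 with a bond order of 0.57. H5-C1 has made 35% of its change in bond order, and H5-C5 has made 36% of its change in bond order. H5-C5 and H5-C1 are about equally far along at the transition state.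

B: Where does that place the saddle point between reactant and product, and is there any intermediate stage on the way?

A: On average the two forming and breaking bonds stand at 35% of their change in bond order at the transition state, and the transition state is early. Along the path the bonds change in one stage, with a synchronicity of 0.98 at the transition state.

B: Does the travelling hydrogen change its charge on the way up?

A: The calculation has H5 with a charge of 0.13 e at the reactant end of the path and H5 with a charge of 0.13 e at the transition state.

B: How high is the climb?

A: The level is ωB97M-V/def2-TZVP//B3LYP-D3(BJ)/def2-SVP in the gas phase, the energies are given in free energy (low modes after Grimme, 1 atm) and a barrier is counted from the reactant at its lowest located minimum, unless something else is named. The step needs a 5.6 kcal/mol barrier above the reactant at its lowest located minimum, in free energy (low modes after Grimme, 1 atm) at ωB97M-V/def2-TZVP//B3LYP-D3(BJ)/def2-SVP in the gas phase.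

B: What does a polar continuum do to that climb?

A: Going from the gas phase to the SMD (solvation model based on density) continuum model of acetonitrile at B3LYP-D3(BJ)/def2-SVP, in electronic energy, raises the barrier, counted from the reactant at its lowest located minimum, by 2.7 kcal/mol.

B: And where does the step end?

A: The calculation closes it with a -23.5 kcal/mol reaction energy between the reactant and the product, each at its lowest located minimum, in free energy (low modes after Grimme, 1 atm) at ωB97M-V/def2-TZVP//B3LYP-D3(BJ)/def2-SVP in the gas phase.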